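`C[C:5](C)=[S+:3][O-:9].C[C:1]#[C:8]c1cccc(F)c1`

The ring in which the bonds change has five atoms at the saddle point, C5, S3, O9, C1 and C8, and the reaction that builds it is `C[C:5](C)=[S+:3][O-:9].C[C:1]#[C:8]c1cccc(F)c1>>C[C:5]1(C)[S:3][O:9][C:1](C)=[C:8]1c1cccc(F)c1`.

Left partner first: `C[C:5](C)=[S+:3][O-:9]`. C5 carries two methyl groups and is double-bonded to S3 as drawn. S3 bears a formal plus charge and a single bond to O9, and O9 bears the formal minus. That makes a chain of three atoms with carbon at one end and oxygen at the other.

Right partner: `C[C:1]#[C:8]c1cccc(F)c1`. This is an alkyne. C1 carries a methyl group, and C8 carries a benzene ring with the fluorine meta to the triple bond. Two atoms from here and three from the chain: that accounts for every atom I listed above.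

Which alkyne carbon meets which end of the chain? The product, `C[C:1]1=[C:8](c2cccc(F)c2)[C:5](C)(C)[S:3][O:9]1`, answers that as drawn. C5 is joined to C8, the carbon with the aryl group, and O9 is joined to C1, the carbon with the methyl group. Going round the drawn five-membered ring: C5, S3, O9, C1, C8, and back to C5.

Now the bookkeeping. C5-C8 forms and O9-C1 forms, both in the same step. C5-S3 drops to a single bond, and C8-C1 drops to a double bond, the one double bond left in the ring. The formal charges on S3 and O9 are gone in the product drawing. S3 ends with two single bonds, one to C5 and one to O9, and C5 ends with four single bonds: two methyl groups, S3 and C8.

Each number in a solvent rests on single points at the gas-phase geometries, in electronic energy at B3LYP-D3(BJ)/def2-SVP, and is set against the gas phase; the barrier is counted from the complex of the two partners; up to 0.5 kcal/mol counts as about the same.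

For this step the calculation finds a barrier of 23.5 kcal/mol in the gas phase.

The aryl group stays on C8 throughout, fluorine included.

The conductor-like model raises the barrier by 1.7 kcal/mol in acetonitrile and raises it by 0.9 kcal/mol in toluene.

SMD raises the barrier by 1.4 kcal/mol in acetonitrile and raises it by 0.6 kcal/mol in toluene.

The methyl group on C1 and the two on C5 stay where they are as well.

Which of the two continuum models is used, the conductor-like one or SMD, moves the barrier by no more than 0.5 kcal/mol for either solvent.

Charges are IAO charges.

The labelled atoms are C5, S3 and O9 of the left partner and C1 and C8 of the alkyne: C5-C8 and O9-C1 form, C5-S3 drops to a single bond, C8-C1 drops to a double bond, and S3-O9 stands single in both drawings.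

At the transition state the labelled atoms bear 0.31 e less charge, signs aside, than at the reactant end of the path.

In every 100 steps computed alike whose labelled atoms bear over 0.10 e less charge, signs aside, at the transition state, acetonitrile in the conductor-like model lowers the barrier in 31, raises it in 34 and leaves it about the same in 35: this step belongs to the 34 with the higher barrier; in SMD acetonitrile raises this step's barrier. A basis as small as def2-SVP describes oxidised sulfur poorly. With the geometries unchanged, a better level, ωB97M-V/def2-TZVP, gives this step a gas-phase barrier of 30.8 kcal/mol.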